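The ring of atoms in which the bonds change is assembled from the two molecules in `N#CC[N:5]=[N+:7]=[N-:4].CNC(=O)[CH:3]=[CH2:2]>>CNC(=O)[C@H:3]1[N:5](CC#N)[N:7]=[N:4][CH2:2]1`. As drawn, from left to right, this step is a 1,3-dipolar cycloaddition of an azide to an alkene.

On the left stand two separate molecules. The first, `N#CC[N:5]=[N+:7]=[N-:4]`, is an organic azide: a chain of three nitrogens, N5, N7 and N4, with a cyanomethyl group on N5, a formal positive charge on N7 and a formal negative charge on N4. The second, `[CH2:2]=[CH:3]C(=O)NC`, is an acrylamide: the double bond C3-C2 has a methylene end at C2, and C3 holds one hydrogen and the carbonyl carbon of a methylamide group. On the right stands one molecule, `CNC(=O)[C@@H:3]1[CH2:2][N:4]=[N:7][N:5]1CC#N`, with a five-membered ring of N5, N7, N4, C2 and C3 and no formal charges. Two bonds are new on this side: N5-C3 joins the substituted nitrogen of the azide to the carbon that carries the methylamide group, and N4-C2 joins the terminal nitrogen to the methylene carbon. No bond is lost outright. N5-N7 drops to a single bond, and C3-C2 drops to a single bond. C3 is a stereocentre in the product, drawn as one configuration.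

Everything here is at B3LYP-D3(BJ)/def2-SVP in the gas phase, the geometries and harmonic frequencies too; for both reaction energies the reactant side's energy is taken off the product side's: a difference between the separate, relaxed molecules of the two sides; throughout this class two molecules become one. This step has an electronic reaction energy of -30.5 kcal/mol; with zero-point energy it stands at -26.2 kcal/mol: a correction of +4.3 kcal/mol. The correction is a change in zero-point energy, the energy that every vibration keeps even at absolute zero: one molecule made from two has more vibrations than the two had together. Taking every class together, over 22,029 computed steps in which two molecules become one, none larger than 28 non-hydrogen atoms, the median of the corrections is +4.5 kcal/mol and four in five fall between +3.4 kcal/mol and +5.6 kcal/mol; without a class to go by, the estimate is the electronic reaction energy plus 4.5 kcal/mol, give or take 1.1 kcal/mol. That count is mostly of cycloadditions, though, and a whole class of any kind can lie outside its margin. In this one class 636 steps are counted: median correction +4.0 kcal/mol, four fifths of them between +3.6 kcal/mol and +4.5 kcal/mol; this step lies inside that range. To estimate the reaction energy with zero-point energy of a further step of this class, add 4.0 kcal/mol to its electronic reaction energy and allow 0.5 kcal/mol, as far as that range reaches from the median; the margins told here describe the correction's spread, not the reaction energy's accuracy. On this step, by the count of molecules alone, -30.5 kcal/mol plus 4.5 kcal/mol gives -26.0 kcal/mol, 0.2 kcal/mol from the computed -26.2 kcal/mol: inside the count's margin of 1.1 kcal/mol. Worked with the class's median, -30.5 kcal/mol plus 4.0 kcal/mol comes to -26.5 kcal/mol, 0.3 kcal/mol from the computed -26.2 kcal/mol, inside the class's margin of 0.5 kcal/mol; here the coarser rule comes nearer.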